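This case begins at the reactant end of the path, with a single anion, `CC(=O)OCc1cc2[c:6]([C:3](=[O:2])[O-:4])[n:7][o:10][c:1]2cc1F`. Its labels mark the atoms to follow. A five-membered ring holds C6, N7, O10, C1 and one unlabelled carbon, and it shares the bond between C1 and that carbon with a six-membered benzene ring. The benzene ring carries fluorine and, on the neighbouring ring carbon, an acetoxymethyl group. C6 carries the carboxylate group, in which C3 is double-bonded to O2 and singly bonded to O4, the anionic oxygen. Within the five-membered ring, N7 is bound to O10, and O10 to C1.

The step as drawn is `CC(=O)OCc1cc2[c:6]([C:3](=[O:2])[O-:4])[n:7][o:10][c:1]2cc1F>>CC(=O)OCc1cc([C:6]#[N:7])[c:1]([O-:10])cc1F.[C:3](=[O:2])=[O:4]`. As drawn, from left to right, this step is a Kemp decarboxylation, in which a 1,2-benzisoxazole-3-carboxylate loses carbon dioxide as the N-O bond breaks, drawn as one step.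

Two species stand on the right of the arrow. One is carbon dioxide, `[O:2]=[C:3]=[O:4]`, in which C3 is double-bonded to both O2 and O4. The other is the anion `CC(=O)OCc1cc([C:6]#[N:7])[c:1]([O-:10])cc1F`, where the six-membered ring stands as on the left, C6 and N7 form a cyano group, and O10 is the anionic oxygen on C1. Two bonds break as drawn: C3-C6, the link between the carboxylate group and the ring, and N7-O10, the link between nitrogen and oxygen in the five-membered ring. The five-membered ring is absent on the right. What remains open is how high the path climbs and how the two breaking bonds relate along it.

The discussion concerns this one path and keeps to one convention: what follows is electronic energy at B3LYP-D3(BJ)/ma-def2-SVP (with p functions on hydrogen) in a conductor-like polarizable continuum model of acetonitrile, with each barrier counted from the minimum at the reactant end of the path, wherever nothing else is named; the geometries were optimised in that medium too. For the bonds, the charges are IAO charges and the bond orders are of Wiberg's kind, in the IAO basis. Along the path the bonds change in one stage.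

The bonds to watch are C3-C6 and N7-O10. Once 24% of the stretch of the path in which the bonds change lies behind, the electronic energy at B3LYP-D3(BJ)/ma-def2-SVP (with p functions on hydrogen) in a conductor-like polarizable continuum model of acetonitrile has come to 12.2 kcal/mol above the minimum at the reactant end of the path; C3-C6 measures 1.61 Å (bond order 0.79), N7-O10 measures 1.76 Å (0.75).

Where does the transition state lie? The transition state is reached at 54% of the stretch of the path in which the bonds change. How high does it stand? The calculation gives a barrier of 18.8 kcal/mol at B3LYP-D3(BJ)/ma-def2-SVP (with p functions on hydrogen) in a conductor-like polarizable continuum model of acetonitrile, in electronic energy, above the minimum at the reactant end of the path. Beside it stands a barrier of 26.5 kcal/mol at ωB97M-V/def2-TZVP//B3LYP-D3(BJ)/ma-def2-SVP (with p functions on hydrogen) in a conductor-like polarizable continuum model of acetonitrile, in electronic energy, above the minimum at the reactant end of the path.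

How far have the two breaking bonds come at that point? At the transition state the two breaking bonds stand, on average, at 55% of their change in bond order; under 40% counts as early and over 60% as late, so it is central; the per cent of the stretch measures something else, the place on the way.

Do C3-C6 and N7-O10 change together, or one after the other? Along the path C3-C6 lags behind N7-O10. In figures, N7-O10 has made half of its change by 42% of the stretch of the path in which the bonds change, and C3-C6 has made half of its change by 58% of that stretch.

On the far side of the saddle point, C3-C6 and N7-O10 are again the bonds to look at. Once 74% of the stretch of the path in which the bonds change lies behind, the electronic energy at B3LYP-D3(BJ)/ma-def2-SVP (with p functions on hydrogen) in a conductor-like polarizable continuum model of acetonitrile has come to 14.6 kcal/mol above the minimum at the reactant end of the path; C3-C6 measures 2.00 Å (bond order 0.26), N7-O10 measures 2.29 Å (0.15).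

The path goes on beyond the point at 74% of that stretch: the energy there is still 43.1 kcal/mol above the minimum at the product end of the path. The step as a whole has a reaction energy of -28.5 kcal/mol at B3LYP-D3(BJ)/ma-def2-SVP (with p functions on hydrogen) in a conductor-like polarizable continuum model of acetonitrile, in electronic energy, between the minima at the two ends of the path.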